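The trifluoroacetyl member: `O=C(C(F)(F)F)[C@:5]1(C(F)(F)F)[CH2:7][C:3](=O)[O:9]1>>O=[C:3]=[CH2:7].O=C(C(F)(F)F)[C:5](C(F)(F)F)=[O:9]`
The 4-(methoxycarbonyl)phenyl member: `COC(=O)c1ccc([C@:5]2(C(F)(F)F)[CH2:7][C:3](=O)[O:9]2)cc1>>COC(=O)c1ccc([C:5](C(F)(F)F)=[O:9])cc1.O=[C:3]=[CH2:7]`
Taken from left to right as drawn, the one reaction is a [2+2] cycloreversion of a beta-lactone to a ketene and a carbonyl compound and so is the other.

Both left-hand sides hold a four-membered ring of C3, C7, C5 and O9, with a carbonyl oxygen on C3, a methylene group at C7 and a trifluoromethyl group on C5. Each right-hand side holds two separate molecules: ketene, which contains C3 and C7, and a ketone, which contains C5 and O9. C7-C5 and O9-C3 break, and the ring is gone. C7-C3 rises to a double bond, and C5-O9 rises to a double bond. The one group that is changed stands on C5 on each side, directly on an atom whose bonds change. In the trifluoroacetyl member, the group is bonded to C5 through its carbonyl carbon. Its carbonyl group lies next to the ring on the left-hand side and next to the C5-O9 double bond on the right-hand side, where the two carbonyl groups are directly joined. In the 4-(methoxycarbonyl)phenyl member, a benzene ring is bonded to C5 through one ring carbon. The ester group stands at the ring position opposite that carbon, further off from the atoms whose bonds change, on both sides of the reaction.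

Which member has the lower, that is the more negative, reaction energy is said only for differences above 1.0 kcal/mol; neither the kind of energy nor the level changes: each number is an electronic reaction energy at B3LYP-D3(BJ)/def2-SVP; right-hand side less left-hand side, taken between the separate, relaxed molecules of the two sides: that is either member's reaction energy; reactants and products keep their gas-phase structures, and the solvent model is applied to these in a single-point calculation. In the gas phase, 37.5 kcal/mol is computed as the reaction energy of the trifluoroacetyl member, 31.3 kcal/mol as that of the 4-(methoxycarbonyl)phenyl member; the difference comes to 6.2 kcal/mol, and the lower value belongs to the 4-(methoxycarbonyl)phenyl member. The reaction energies in a conductor-like polarizable continuum model of toluene are 37.9 kcal/mol (the trifluoroacetyl member) and 31.6 kcal/mol (the 4-(methoxycarbonyl)phenyl member): a difference of 6.3 kcal/mol, and the 4-(methoxycarbonyl)phenyl member lies lower. The difference, the 4-(methoxycarbonyl)phenyl member's reaction energy less the trifluoroacetyl member's, is what a formal exchange would cost or give: the 4-(methoxycarbonyl)phenyl member's reaction forwards together with the trifluoroacetyl member's backwards. The trifluoroacetyl member's reaction energy shifts by +0.4 kcal/mol between the gas phase and the conductor-like model of toluene; the 4-(methoxycarbonyl)phenyl member's shifts by +0.3 kcal/mol; the difference was -6.2 kcal/mol and becomes -6.3 kcal/mol: a change of 0.1 kcal/mol. Within the class (170 counted pairs from 138 reactions), 0.2 kcal/mol is the median size of a difference's change, 0.2 kcal/mol that of a reaction energy's shift; in eight pairs out of ten the change is 0.5 kcal/mol or less; a lower member is named in the gas phase in 136 pairs; in the conductor-like model of toluene that member stays lower in 135, gives way in none, and the call is too close in 1; this pair is part of that count. If the pair is a new one of this class, carry the difference in the gas phase over unchanged; eight times out of ten the difference in the conductor-like model of toluene lies within 0.5 kcal/mol of that; in 135 of the 136 ranked pairs the lower member stays the same; here the difference is no steadier than a single reaction energy, whose median shift is 0.2 kcal/mol against 0.2 kcal/mol; the 0.5 kcal/mol reflects how the differences scatter, not how accurate the continuum model is. For this pair the rule is off by 0.1 kcal/mol, a miss within the 0.5 kcal/mol that covers eight pairs in ten; in the gas phase as in the conductor-like model of toluene, the lower reaction energy belongs to the 4-(methoxycarbonyl)phenyl member.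

How often such an estimate holds was counted on some computed cases of the class; for further cases it may hold less often.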